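A methoxymethyl group sits on one reacting carbon of the ring, and a methylene carrying a methyl ester group sits on one reacting carbon of the alkyne, in the reaction as drawn: `COC[c:7]1nc[cH:4][n:3][n:2]1.COC(=O)C[C:9]#[CH:5]>>COC[c:7]1nc[cH:4][cH:5][c:9]1CC(=O)OC.[N:3]#[N:2]`. Each of the other two reacting carbons, C4 in the ring and the terminal carbon C5 in the alkyne, bears a hydrogen.

As drawn, from left to right, this step is a Diels-Alder reaction of a triazine or pyridazine with an alkyne in which dinitrogen leaves in the same kinetic step. From the saddle point the path followed at this level leads down to the aromatic ring and dinitrogen and passes the bicyclic adduct's geometry without stopping at a minimum.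

The first reactant is a six-membered ring of three nitrogens and three carbons in which N2 and N3 are bonded to each other. C7 is bonded to N2 and to the third ring nitrogen, which carries no label. C4 is bonded to N3 and to an unlabelled ring carbon. The path from C7 to C4 through the ring therefore runs over N2 and N3 on one side, and over the unlabelled nitrogen and carbon on the other. The second reactant brings C9 and C5, joined by a triple bond. Two bonds form, C7-C9 and C4-C5, and two break, C7-N2 and N3-C4. These changes release N2 and N3 from the ring as dinitrogen, `[N:3]#[N:2]`. What is new in `COC[c:7]1nc[cH:4][cH:5][c:9]1CC(=O)OC` is a pyridine ring whose one nitrogen is the unlabelled atom of the starting ring. In it, C7 has C9 as a ring neighbour in place of N2, and C4 has C5 as a ring neighbour in place of N3, with C9 and C5 now adjacent ring atoms.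

Geometries from B3LYP-D3(BJ)/def2-SVP; on them electronic energies in the gas phase, barriers from the separated molecules. 16.0 kcal/mol at B3LYP-D3(BJ)/def2-SVP, 21.5 kcal/mol at ωB97M-V/def2-TZVP: this step's barrier moves by +5.5 kcal/mol between the two. Over 296 steps of the class, computed alike, that change has a median of +4.1 kcal/mol; its middle eight tenths run from +3.0 kcal/mol to +6.4 kcal/mol: this step lies inside that span. The barrier at ωB97M-V/def2-TZVP of a next step computed alike is estimated by its barrier at B3LYP-D3(BJ)/def2-SVP with the class's median added, give or take 2.3 kcal/mol: in eight of ten cases or more a counted step stayed within the allowance. With no median added, this step's two barriers, 16.0 kcal/mol and 21.5 kcal/mol, are 5.5 kcal/mol apart; the class's median added gives a sum of 20.1 kcal/mol, 1.4 kcal/mol away: within the allowance. This step is one of the 296 steps counted.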